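What has to be made in `COC(=O)[CH:1]=[N+:2]=[N-:4].COc1ccc([N:9]=[C:8]=[S:3])cc1>>COC(=O)[C@H:1]1[N:2]=[N:4]/[C:8](=[N:9]\c2ccc(OC)cc2)[S:3]1`? Two new bonds are drawn, C1-S3 and N4-C8, and no bond is drawn as broken outright. C1-N2 drops to a single bond, and S3-C8 drops to a single bond. The ester group stays on C1, and the ring with its methoxy group stays on N9. As drawn, from left to right, this step is a 1,3-dipolar cycloaddition of a diazo compound to an isothiocyanate. This way round at the carbon-sulfur double bond is one of several ways in which these two partners could add: at either double bond of the isothiocyanate group, and either way round at each; calculation alone does not settle which way such partners take in an experiment.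

A careful reader asks next where any energy for this step comes from. The saddle point and the minima on both sides were optimised at B3LYP-D3(BJ)/def2-SVP in gas phase, and every other level named below is a single point on those geometries. At that saddle point, five of the six labelled atoms form a ring, and a bond that changes only in its computed order, C8-N9, lies outside it. Three things remain to be known. How far does the barrier differ from the geometry's own level at each of the other levels? What is the barrier itself at each of them? And what does the reaction energy come to?

Unless something else is named, an energy here is an electronic energy at B3LYP-D3(BJ)/def2-SVP in the gas phase and a barrier is counted from the separated molecules. The differences come first, one level at a time. For the first single point, in electronic energy in the gas phase, the change from B3LYP-D3(BJ)/def2-SVP to B3LYP-D3(BJ)/def2-TZVP//B3LYP-D3(BJ)/def2-SVP raises the barrier, counted from the separated molecules, by 2.4 kcal/mol. For the second, in electronic energy in the gas phase, the change from B3LYP-D3(BJ)/def2-SVP to M06-2X/def2-TZVP//B3LYP-D3(BJ)/def2-SVP raises the barrier, counted from the separated molecules, by 6.3 kcal/mol. For the third, in electronic energy in the gas phase, the change from B3LYP-D3(BJ)/def2-SVP to ωB97X-D/def2-SVP//B3LYP-D3(BJ)/def2-SVP raises the barrier, counted from the separated molecules, by 4.4 kcal/mol. For the fourth, in electronic energy in the gas phase, the change from B3LYP-D3(BJ)/def2-SVP to ωB97X-D/def2-TZVP//B3LYP-D3(BJ)/def2-SVP raises the barrier, counted from the separated molecules, by 6.9 kcal/mol.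

Differences alone leave the barriers unstated, and a sceptic wants each one written out. On the geometries optimised at B3LYP-D3(BJ)/def2-SVP, the saddle point's and those of the minima on both sides, the barrier in electronic energy above the separated molecules in the gas phase comes to 28.0 kcal/mol at B3LYP-D3(BJ)/def2-SVP, 30.4 kcal/mol at B3LYP-D3(BJ)/def2-TZVP, 34.3 kcal/mol at M06-2X/def2-TZVP, 32.4 kcal/mol at ωB97X-D/def2-SVP and 34.9 kcal/mol at ωB97X-D/def2-TZVP.

What, then, separates the two sides of the step? The geometry's own level has a reaction energy of -3.0 kcal/mol at B3LYP-D3(BJ)/def2-SVP in the gas phase, in electronic energy, between the separate, relaxed molecules of the two sides. The first single point brings a reaction energy of -0.1 kcal/mol at B3LYP-D3(BJ)/def2-TZVP//B3LYP-D3(BJ)/def2-SVP in the gas phase, in electronic energy, between the separate, relaxed molecules of the two sides. Then comes a reaction energy of -2.2 kcal/mol at M06-2X/def2-TZVP//B3LYP-D3(BJ)/def2-SVP in the gas phase, in electronic energy, between the separate, relaxed molecules of the two sides. The third single point has a reaction energy of -5.1 kcal/mol at ωB97X-D/def2-SVP//B3LYP-D3(BJ)/def2-SVP in the gas phase, in electronic energy, between the separate, relaxed molecules of the two sides. The fourth brings a reaction energy of -2.8 kcal/mol at ωB97X-D/def2-TZVP//B3LYP-D3(BJ)/def2-SVP in the gas phase, in electronic energy, between the separate, relaxed molecules of the two sides.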